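`c1ccc([C:7]#[N+:8][CH2-:2])cc1.N#CC[CH:3]=[CH2:9]>>N#CC[C@@H:3]1[C:7](c2ccccc2)=[N:8][CH2:2][CH2:9]1`

`c1ccc([C:7]#[N+:8][CH2-:2])cc1.CO[CH:3]=[CH2:9]>>CO[C@H:3]1[C:7](c2ccccc2)=[N:8][CH2:2][CH2:9]1`

As drawn, from left to right, either reaction is a 1,3-dipolar cycloaddition of a nitrile ylide to an alkene.

One swap separates the two drawings: on C3 of the alkene, the cyanomethyl member carries a methylene bearing a cyano group, and the methoxy member carries an oxygen bonded to a methyl group. Everything else is shared. The ylide partner is the same molecule in both: C7 holds a phenyl group and is triply bonded to N8, which has the formal plus charge, and N8 is joined to the methylene carbon C2, which has the formal minus charge. The other partner is a terminal alkene with its double bond between C3 and C9, and C9 is a bare methylene end. In both members two bonds form, C7-C3 and C2-C9, and no bond is drawn as breaking. C3-C9 drops to a single bond. The varied group stands directly on C3, so it sits on an atom that gains a bond. Each product is a five-membered ring of four carbons and one nitrogen, with a carbon-nitrogen double bond inside it. There the phenyl group remains on C7, next to C3, which bears the cyanomethyl group in the cyanomethyl member's product and the methoxy group in the methoxy member's.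

Each structure is the one optimised at B3LYP-D3(BJ)/def2-SVP, whatever the level of its energy; a gap is called only where it is larger than 1.0 kcal/mol; the zero of both barriers is the separated molecules; electronic energy and the gas phase apply to every barrier here.

The cyanomethyl member's barrier stands at 3.6 kcal/mol and the methoxy member's at 9.8 kcal/mol at M06-2X/def2-TZVP; the cyanomethyl member's is the lower by 6.2 kcal/mol.

For the cyanomethyl member the barrier at ωB97M-V/def2-TZVP is 3.3 kcal/mol, for the methoxy member it is 9.5 kcal/mol: the cyanomethyl member has the lower barrier, by 6.2 kcal/mol.

Going from M06-2X/def2-TZVP to ωB97M-V/def2-TZVP, the barrier of the cyanomethyl member moves by -0.3 kcal/mol, that of the methoxy member by -0.3 kcal/mol; the gap, the methoxy member's barrier less the cyanomethyl member's, stays at +6.2 kcal/mol: unchanged to the tenth.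

With 72 pairs of 93 reactions of this class counted, a gap moves by 0.2 kcal/mol in the median where a barrier moves by 0.3 kcal/mol (sizes alone), and by 0.4 kcal/mol or less in eight pairs of ten; of the 62 pairs whose gap is called at M06-2X/def2-TZVP, the order at ωB97M-V/def2-TZVP is the same in 59, the reverse in none and too close to call in 3; this pair is one of those counted.

Turning to a further pair of the class, what the gap is at M06-2X/def2-TZVP serves as the estimate at ωB97M-V/def2-TZVP, and eight of ten stay within 0.4 kcal/mol of that; against a gap's 0.2 kcal/mol, a barrier's own median move is 0.3 kcal/mol: more, but not twice as much; these numbers are on the change of level alone, not on how true either level is.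

The gap of this pair moves by 0.0 kcal/mol, which lies within the 0.4 kcal/mol that covers eight cases of ten; the cyanomethyl member has the lower barrier at M06-2X/def2-TZVP and at ωB97M-V/def2-TZVP alike: the order holds.

How often such an estimate holds was counted on some computed cases of the class; for further cases it may hold less often.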